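`C[Si](C)(C)OC[CH2:5][C:7](=O)[N:2]=[N+:9]=[N-:4]`

Right, everybody, look at the carbonyl carbon C7 in this molecule. What sits on it? Three things: a doubly bonded oxygen, the methylene carbon C5, and N2, the attached end of an azide group running N2, N9, N4. The azide is drawn with a formal positive charge on N9 and a formal negative charge on N4. And what sits on C5? Two hydrogens, C7, and a second methylene carbon, which leads on to an oxygen carrying the trimethylsilyl group. That end of the chain carries no label, and you will see it drawn the same on both sides.

Here is the step as drawn: `C[Si](C)(C)OC[CH2:5][C:7](=O)[N:2]=[N+:9]=[N-:4]>>C[Si](C)(C)OC[CH2:5][N:2]=[C:7]=O.[N:9]#[N:4]`

As drawn, from left to right, this step is a Curtius rearrangement.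

Now compare the two sides, atom by atom. What does C5 hold on the right? It holds N2, where on the left it held C7. So C5-N2 forms and C5-C7 breaks. What has become of the azide group? N2 has parted from N9, so N2-N9 breaks, N9-N4 rises to a triple bond, and N9 with N4 stands on the right as a separate nitrogen molecule. N2 keeps C7, and C7-N2 rises to a double bond, which gives the chain its new end, with C7 doubly bonded to both N2 and its oxygen. Count them up: one bond forms and two bonds break, all in the same step.

That leaves three questions open. Where along the path does the transition state lie? How high is the barrier? And do the bonds change together, or one after the other? For these we go to the calculation, and two conventions come with it. What follows is electronic energy at B3LYP-D3(BJ)/def2-SVP in the gas phase wherever nothing else is named, with each barrier counted from the minimum at the reactant end of the path. Likewise, the bond orders are of Wiberg's kind, in the IAO basis.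

Keep your eye on three bonds as we walk from the reactant end: C5-N2, C5-C7 and N2-N9. Stop on the climb and look at N2, with one bond coming in from C5 and one going out to N9. 25% into the stretch of the path in which the bonds change, the electronic energy at B3LYP-D3(BJ)/def2-SVP in the gas phase stands at 35.1 kcal/mol above the minimum at the reactant end of the path; C5-N2 is 2.19 Å long (bond order 0.16), C5-C7 is 1.59 Å long (0.79), N2-N9 is 1.81 Å long (0.48).

Where is the top of the path, then? The transition state lies at 26% of the stretch of the path in which the bonds change, and judged by how far the bond changes have come, the transition state is early. And how high is that top? In the calculation the step has a barrier of 35.2 kcal/mol in electronic energy above the minimum at the reactant end of the path at B3LYP-D3(BJ)/def2-SVP in the gas phase. Beside it stands a barrier of 26.9 kcal/mol in electronic energy above the minimum at the reactant end of the path at ωB97M-V/def2-TZVP//B3LYP-D3(BJ)/def2-SVP in the gas phase.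

Walk on over the top to the last point of the stretch in which the bonds change. Look at the same three bonds there, with C5 in view: which partner does it hold? 100% into the stretch of the path in which the bonds change, the electronic energy at B3LYP-D3(BJ)/def2-SVP in the gas phase stands at 24.4 kcal/mol below the minimum at the reactant end of the path; C5-N2 is 1.51 Å long (bond order 0.89), C5-C7 is 2.13 Å long (0.06), N2-N9 is 2.75 Å long (0.01). At 100% of that stretch the path is not yet at its end: the energy there lies 23.8 kcal/mol above the minimum at the product end of the path. The calculation closes the path with a reaction energy in electronic energy between the minima at the two ends of the path at B3LYP-D3(BJ)/def2-SVP in the gas phase that comes to -48.2 kcal/mol.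

Last question: do the bonds change together, or one after the other? Along the path C5-N2 lags behind N2-N9, and along the path N2-N9 changes before C5-C7. With the geometries unchanged, a better level, ωB97M-V/def2-TZVP, gives this step a reaction energy of -55.9 kcal/mol.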